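Student: How do I work through this step from the drawing alone?

Tutor: How far apart do the two reacting carbons stand at the saddle point, and how high is the barrier there? Begin with the drawing: `CC(=O)N(c1[c:5]cc(cc1Sc1ncccc1[N+](=O)[O-])Br)C[CH:1]=[CH2:2]>>c1(c(cccn1)[N+](=O)[O-])Sc1cc(Br)c[c:5]2c1N(C[CH:1][CH2:2]2)C(C)=O`. The drawing shows an attack of an aryl radical on an allyl group that closes a six-membered ring.

Read the left side carefully. C5 is the ring carbon carrying the unpaired electron, and it sits next to the ring carbon that bears the nitrogen. That nitrogen holds an acetyl group and the allyl chain, whose C1 and C2 share the double bond, with C2 as the terminal methylene. On the other side of the nitrogen-bearing carbon, a sulfur links the ring to a nitropyridine, and a bromine sits on the ring too.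

Now look at the right side. C2-C5 forms, and nothing breaks as drawn. C2-C1 drops to a single bond, and the unpaired electron stands on C1. The product holds a new six-membered ring containing the acetylated nitrogen.

Two questions are open. How long is the forming bond at the transition state? And how much has the double bond stretched there?

The optimised transition state has C2-C5 measuring 2.34 Å in the transition structure, beside C2-C1 measuring 1.34 Å at the saddle. On the two sides of the step, the double-bond carbons show a C2-C1 distance of 1.32 Å at the path's reactant end and C2-C1 measuring 1.49 Å at the path's product end. For the new bond, the closed ring has C2-C5 of length 1.51 Å at the product end.

Now the energy: the scale is gas-phase free energy (low modes treated after Grimme, 1 atm and 298 K), from the minimum on the reactant side. The origin of both geometries and energies is OrbMol v2 (a neural network potential). This step has a barrier that comes to 4.6 kcal/mol. And what is the balance of the whole step? The ring closure comes with a reaction energy of -38.5 kcal/mol between the path's two minima. The path started from one initial conformer. The potential imitates ωB97M-V with def2-TZVPD.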